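Question: for the rearrangement of `C=[C:6]([OH:1])C[N:4]=[C:9](C)C` to `C=C1CN1C(C)(C)O`, how high is the barrier, how long are the two forming bonds at the saddle point, and where along the path does that saddle point lie?

The forecaster thought at once of one move in which several bonds change in the same step. As drawn, the hydroxyl group on C6 must leave that carbon and end up on C9, the carbon that carries two methyl groups. Meanwhile N4 has to bond to C6, and a ring of three atoms results, with a methylene group still double-bonded to C6 outside it. In the labelled form the step reads `C=[C:6](C[N:4]=[C:9](C)C)[OH:1]>>C=[C:6]1C[N:4]1[C:9](C)(C)[OH:1]`. The bond C6-N4 forms, C9-O1 forms, and C6-O1 breaks. The bond C9-N4, drawn double in the reactant, drops to a single bond.

The forecaster pictured a tight arrangement of C6, N4, C9 and O1, with the oxygen swinging from one end of this chain to the other. It reasoned that the hydroxyl group should be a poor leaving group from C6 and only a moderate nucleophile toward C9. The two methyl groups on C9 were expected to steady any positive charge building there. The forecaster judged that this help would ease the oxygen transfer only slightly. The forecaster argued that nothing else in the molecule would stabilise such a reorganisation while a small ring is being made, so a very high barrier was expected. It thought that the product should lie above the reactant in energy, so the saddle point should look like the product. The forming bonds should then already be fairly short and the breaking bond well stretched. The forecaster assumed that the oxygen transfer would trail the ring closure slightly, so C9-O1 was expected to be the longer of the two forming bonds.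

Now the calculation, starting with geometry. At the saddle point the reacting atoms form a ring of four atoms, and the path has a single stage. The optimised structure has a C6-N4 distance of 1.92 Å at the transition state, on the way to a C6-N4 distance of 1.38 Å at the product end of the path. For the ring-closing bond, the blind forecast of 1.90 Å for C6-N4 at the transition state was 0.02 Å too short, which counts as a hit. The oxygen transfer comes next, and here the saddle point shows a C9-O1 distance of 1.55 Å, against a C9-O1 distance of 1.42 Å at the product end of the path. The blind forecast of 2.00 Å for C9-O1 at the transition state was 0.45 Å too long. The departing oxygen stands at a C6-O1 distance of 1.83 Å, having started from a C6-O1 distance of 1.35 Å at the reactant end of the path.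

How high does the molecule have to go to reach this arrangement? A convention is needed before any energy: unless something else is named, an energy here is an electronic energy at B3LYP-D3(BJ)/def2-SVP in the gas phase, and a barrier is counted from the minimum at the reactant end of the path. The computed climb is a barrier of 90.5 kcal/mol in electronic energy above the minimum at the reactant end of the path at B3LYP-D3(BJ)/def2-SVP in the gas phase. On this height, the blind forecast of 60.0 kcal/mol for the barrier in electronic energy above the minimum at the reactant end of the path at B3LYP-D3(BJ)/def2-SVP in the gas phase was 30.5 kcal/mol too low. Across the whole step the calculation finds a 27.2 kcal/mol reaction energy in electronic energy between the minima at the two ends of the path at B3LYP-D3(BJ)/def2-SVP in the gas phase.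

What remains is the place of the saddle point along the path, and that is read from bond orders; bond orders are Wiberg bond orders in the IAO basis and charges are IAO charges. Counted this way, C6-N4 has made 43% of its change in bond order at the transition state, and C9-O1 has made 77% of its change in bond order. The guess that the oxygen transfer would trail the ring closure, with C9-O1 the longer forming bond, does not hold. For the breaking bond, C6-O1 has made 60% of its change in bond order. Over the set, the three forming and breaking bonds have made 60% of their change in bond order on average. As to position, the blind forecast that the transition state would be late holds: the transition state is late.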